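`CC(C)(C)[c:1]1[n:5][n:8][cH:6][n:2][n:4]1.CO[C:11]#[CH:7]>>CO[C:11]1=[CH:7][C@:1]2(C(C)(C)C)[N:5]=[N:8][C@H:6]1[N:2]=[N:4]2`

`Br[c:1]1[n:5][n:8][cH:6][n:2][n:4]1.CO[C:11]#[CH:7]>>CO[C:11]1=[CH:7][C@:1]2(Br)[N:5]=[N:8][C@H:6]1[N:2]=[N:4]2`

Read from left to right, both reactions drawn here are of one class: each is a Diels-Alder reaction of an azine with an alkyne.

Single change between the two drawings: the group on C1 is tert-butyl in the tert-butyl member and bromine in the bromo member. Everything else is the same, so one account covers both. The azine is a six-membered ring of four nitrogens and two carbons. Going round it: C1, N5, N8, C6, N2, N4, then back to C1. C6 carries a hydrogen. The alkyne is a small molecule: C11 carries the methoxy group, C7 a hydrogen.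

Two new bonds: C1-C7 forms and C6-C11 forms. Nothing breaks as drawn, and no atom leaves. In the ring, C1-N4, C1-N5, N2-C6 and N8-C6 drop to single bonds, and N4-N2 and N5-N8 rise to double bonds. C7-C11, a triple bond in the alkyne, is a double bond in the product.

Note the position: the changed group sits directly on C1, a reacting atom and one end of the new bond C1-C7. The group is still on C1 in the product. Each product is a bicycle with C1 and C6 as bridgeheads, linked by three bridges of two atoms each: N5 and N8, N4 and N2, C7 and C11.

The two barriers have the same kind of zero: the separated molecules; no structure is optimised anew for either level: the geometries are those of B3LYP-D3(BJ)/def2-SVP; every barrier below is an electronic energy in the gas phase; at 1.0 kcal/mol or less a gap counts as too close to call.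

The tert-butyl member comes to a barrier of 13.1 kcal/mol at B3LYP-D3(BJ)/def2-SVP, the bromo member to one of 12.3 kcal/mol; with 0.8 kcal/mol between the two, the barriers are too close to call.

At ωB97M-V/def2-TZVP, the tert-butyl member has a barrier of 17.7 kcal/mol and the bromo member one of 15.9 kcal/mol; between the two lies a gap of 1.8 kcal/mol, the bromo member being the lower.

From B3LYP-D3(BJ)/def2-SVP to ωB97M-V/def2-TZVP the tert-butyl member's barrier moves by +4.6 kcal/mol and the bromo member's by +3.6 kcal/mol; with its sign, as the bromo member's barrier less the tert-butyl member's, the gap reads -0.8 kcal/mol and then -1.8 kcal/mol: a move of 1.0 kcal/mol.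

With 150 pairs of 119 reactions of this class counted, barriers move by 4.1 kcal/mol in the median, gaps by 0.5 kcal/mol, each taken without its sign; in eight of ten pairs the gap moves by 1.2 kcal/mol at most; where the gap is called at B3LYP-D3(BJ)/def2-SVP, in 74 pairs, the order holds at ωB97M-V/def2-TZVP in 60, turns in none and is too close to call in 14; this pair is one of those counted.

As for a further pair of this class, the estimate of the gap at ωB97M-V/def2-TZVP is the gap at B3LYP-D3(BJ)/def2-SVP, to within 1.2 kcal/mol in eight cases of ten; a barrier by itself moves by 4.1 kcal/mol in the median, at least twice as far as a gap (0.5 kcal/mol); none of these numbers says how accurate either level is.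

With 1.0 kcal/mol, the move of this pair's gap lies within the allowance of 1.2 kcal/mol; and an order that cannot be called at B3LYP-D3(BJ)/def2-SVP is called at ωB97M-V/def2-TZVP: the lower barrier is the bromo member's.

How often such an estimate holds was counted on some computed cases of the class; for further cases it may hold less often.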